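`CC(=O)c1ccc(/[N:2]=[C:4](\C)[N:9]=[N+:6]=[N-:7])cc1`

Start with what sits on the reacting atoms. N2 carries a benzene ring with an acetyl group para to it, and it is joined to C4 by a double bond. C4 carries a methyl group and is singly bonded to N9, which begins the azide chain. N6 has the formal positive charge, and N7 at the end of the chain has the formal negative one. Here is the step as drawn: `CC(=O)c1ccc(/[N:2]=[C:4](\C)[N:9]=[N+:6]=[N-:7])cc1>>CC(=O)c1ccc(-[n:2]2[c:4](C)[n:9][n:6][n:7]2)cc1`.

As drawn, from left to right, this step is an azide-tetrazole ring closure.

Which bond should you watch? N2-N7 is the new bond, and it closes the ring. The product as drawn carries a five-membered ring of four nitrogens and one carbon.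

What would you expect from these structures alone? The forecaster reasoned that the new sigma bond and the stabilised ring should pay for the pi bonding given up. It expected a clearly exothermic closure with a moderate barrier. The forecaster argued that the acetyl group should pull density from the lone pair on N2. That pull should raise the barrier and temper the energy released.

How high is the barrier, then? Fix the convention before any number: unless something else is named, an energy here is an electronic energy at ωB97M-V/def2-TZVP on geometries from B3LYP-D3(BJ)/def2-SVP in the gas phase, and a barrier is counted from the reactant at its lowest located minimum. The calculation gives a barrier of 15.3 kcal/mol in electronic energy above the reactant at its lowest located minimum at ωB97M-V/def2-TZVP//B3LYP-D3(BJ)/def2-SVP in the gas phase. The blind forecast of 18.0 kcal/mol for the barrier in electronic energy above the reactant at its lowest located minimum at ωB97M-V/def2-TZVP//B3LYP-D3(BJ)/def2-SVP in the gas phase came out 2.7 kcal/mol too high.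

Now walk along the kinds of energy. Next on the ladder comes a barrier of 14.8 kcal/mol in electronic energy with zero-point energy above the reactant at its lowest located minimum at ωB97M-V/def2-TZVP//B3LYP-D3(BJ)/def2-SVP in the gas phase. Then you meet a barrier of 14.3 kcal/mol in enthalpy above the reactant at its lowest located minimum at ωB97M-V/def2-TZVP//B3LYP-D3(BJ)/def2-SVP in the gas phase.

What is the quantity you will quote most often? The free energy of activation is the difference in free energy between the saddle point and the reactant, and it is the quantity that enters a rate expression. Here the saddle point stands at a barrier of 15.7 kcal/mol in free energy (harmonic, 1 atm) above the reactant at its lowest located minimum at ωB97M-V/def2-TZVP//B3LYP-D3(BJ)/def2-SVP in the gas phase. Switch the standard state and you have a barrier of 15.7 kcal/mol in free energy (harmonic, 1 M) above the reactant at its lowest located minimum at ωB97M-V/def2-TZVP//B3LYP-D3(BJ)/def2-SVP in the gas phase. And the low modes? The calculation arrives at a barrier of 15.4 kcal/mol in free energy (low modes after Grimme, 1 atm) above the reactant at its lowest located minimum at ωB97M-V/def2-TZVP//B3LYP-D3(BJ)/def2-SVP in the gas phase. Switch the standard state once more and you find a barrier of 15.4 kcal/mol in free energy (low modes after Grimme, 1 M) above the reactant at its lowest located minimum at ωB97M-V/def2-TZVP//B3LYP-D3(BJ)/def2-SVP in the gas phase.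

From where do you count? The minimum at the reactant end of the path is a starting point of its own, and from it you have a barrier of 15.3 kcal/mol in electronic energy above the minimum at the reactant end of the path at ωB97M-V/def2-TZVP//B3LYP-D3(BJ)/def2-SVP in the gas phase.

Where does the step lead?

The closure has a reaction energy of -16.8 kcal/mol in electronic energy between the separate, relaxed molecules of the two sides at ωB97M-V/def2-TZVP//B3LYP-D3(BJ)/def2-SVP in the gas phase. The path has a reaction energy of -16.8 kcal/mol in electronic energy between the minima at the two ends of the path at ωB97M-V/def2-TZVP//B3LYP-D3(BJ)/def2-SVP in the gas phase. The path also carries a reaction energy of -10.5 kcal/mol in electronic energy between the minima at the two ends of the path at B3LYP-D3(BJ)/def2-SVP in the gas phase. The blind forecast of -12.0 kcal/mol for the reaction energy in electronic energy between the separate, relaxed molecules of the two sides at ωB97M-V/def2-TZVP//B3LYP-D3(BJ)/def2-SVP in the gas phase came out 4.8 kcal/mol too high.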